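Start from the groups on the reacting atoms in `C/[N+:1]([CH2-:8])=[CH:7]/c1ccc(F)cc1.Br[C:3]#[CH:5]>>C[N:1]1[CH2:8][C:3](Br)=[CH:5][C@@H:7]1c1ccc(F)cc1`. N1 carries a methyl group and a formal positive charge. It stands between C8, a methylene end with a formal negative charge, and C7, a methine carbon that bears the fluorophenyl ring and is drawn double-bonded to N1. On the other molecule, C3 bears bromine and C5 bears hydrogen, and a triple bond joins them. Partner A is `[CH2-:8]/[N+:1](C)=[CH:7]\c1ccc(F)cc1`, which bears N1, C7 and C8, and partner B is `[CH:5]#[C:3]Br`, which bears C3 and C5.

As drawn, from left to right, this step is a 1,3-dipolar cycloaddition of an azomethine ylide to an alkyne.

Which bonds have to change? Two bonds form, C7-C5 and C8-C3. C7-N1 drops to a single bond. The drawn product has a ring of five atoms, N1, C8, C3, C5 and C7, and keeps a double bond between C3 and C5.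

What might be guessed from the structures alone? The forecaster reasoned that C8 would carry the larger share of the negative charge and would be open to approach, so its bond to C3 should be the more developed at the transition state. It thought that C7 would spread its charge into the fluorophenyl ring and be harder to reach, and it expected C7-C5 to trail. It guessed a length for each bond, and it expected C8-C3 to be the shorter of the two. The forecaster argued that the ylide would have a high-lying occupied orbital and that bromine would make the alkyne a respectable acceptor. It concluded that the climb from the complex should be easy.

How far apart are the two carbon pairs at the saddle point? The optimised structure has a single imaginary frequency of 290i cm-1, and its geometry shows 2.64 Å for C7-C5 and 2.46 Å for C8-C3 at the transition state. The forecast of 2.40 Å for C7-C5 is 0.24 Å shorter than the calculated value. For the other bond, the forecast of 2.25 Å for C8-C3 is 0.21 Å shorter than the calculated value.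

How far has each bond come? By bond order is meant the Wiberg bond order in the IAO basis, by charge the IAO charge, at B3LYP-D3(BJ)/def2-SVP. The bond order of C7-C5 at the transition state, 0.15, and that of C8-C3, 0.20, are about the same. C7-C5 stands at 14% of its change in bond order at the transition state, and C8-C3 stands at 19% of its change in bond order. Concerning the relative progress of the two bonds, the blind forecast that C8-C3 would be further along than C7-C5 at the transition state does not hold: at the transition state, C8-C3 and C7-C5 are about equally far along. The two forming bonds have made 17% of their change in bond order on average at the transition state, and the transition state is early. The path runs in one stage.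

Which partner gives electrons on the way there? Partner A has given up 0.16 e of charge at the transition state, and partner B has taken up 0.16 e of charge at the transition state.

How high is the climb to this saddle point? What follows is electronic energy with zero-point energy at ωB97M-V/def2-TZVP on geometries from B3LYP-D3(BJ)/def2-SVP in the gas phase wherever nothing else is named, with each barrier counted from the complex of the two partners. The calculation finds a 5.3 kcal/mol barrier in electronic energy with zero-point energy above the complex of the two partners at ωB97M-V/def2-TZVP//B3LYP-D3(BJ)/def2-SVP in the gas phase. The blind forecast of 10.0 kcal/mol for the barrier in electronic energy with zero-point energy above the complex of the two partners at ωB97M-V/def2-TZVP//B3LYP-D3(BJ)/def2-SVP in the gas phase lies 4.7 kcal/mol over the calculated value.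

Where does the step end? The ring product closes the path with a reaction energy of -84.8 kcal/mol in electronic energy with zero-point energy between the minima at the two ends of the path at ωB97M-V/def2-TZVP//B3LYP-D3(BJ)/def2-SVP in the gas phase.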